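`C[C:3]1(C)[O:5][CH:7]=[C:1]1c1ccc([N+](=O)[O-])cc1`

One group is all that changes between the two molecules on your board: C1 carries a 4-nitrophenyl group in `C[C:3]1(C)[O:5][CH:7]=[C:1]1c1ccc([N+](=O)[O-])cc1` and a trifluoroacetyl group in `C[C:3]1(C)[O:5][CH:7]=[C:1]1C(=O)C(F)(F)F`. Everything else is identical, and you can check that atom by atom. Each molecule holds a four-membered ring with one oxygen in it and two methyl groups on one ring carbon. Now draw the step for the 4-nitrophenyl member: `C[C:3]1(C)[O:5][CH:7]=[C:1]1c1ccc([N+](=O)[O-])cc1>>C[C:3](C)=[C:1](c1ccc([N+](=O)[O-])cc1)[CH:7]=[O:5]`. What happens to the ring? It opens. O5-C3 breaks. C1-C3 rises to a double bond, C7-C1 drops to a single bond, and O5-C7 rises to a double bond. The trifluoroacetyl member is drawn the same way, as `C[C:3]1(C)[O:5][CH:7]=[C:1]1C(=O)C(F)(F)F>>C[C:3](C)=[C:1](C(=O)C(F)(F)F)[CH:7]=[O:5]`.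

Where does the changed group stand relative to all this? Look at the labels. The group hangs on C1, and C1 is bonded to both C3 and C7. So the group stands next to C3, one end of the bond that breaks, and it sits on no atom of O5-C3 itself.

That leaves you with three questions. How high is the barrier with each group? What differs between the two transition states? And where does each step end? Keep them open for a moment and go to the calculation.

Energies come first, and you need their ground rules: what follows is electronic energy at ωB97M-V/def2-TZVP on geometries from B3LYP-D3(BJ)/def2-SVP in the gas phase wherever nothing else is named, with each barrier counted from the reactant at its lowest located minimum. Start with the barriers. Going from the trifluoroacetyl member to the 4-nitrophenyl member raises the barrier in electronic energy above the reactant at its lowest located minimum at ωB97M-V/def2-TZVP//B3LYP-D3(BJ)/def2-SVP in the gas phase by 5.2 kcal/mol, from 22.4 kcal/mol to 27.6 kcal/mol. Now compare the energies at the level used for the geometries: the barrier in electronic energy above the reactant at its lowest located minimum at B3LYP-D3(BJ)/def2-SVP in the gas phase for the trifluoroacetyl member, 18.9 kcal/mol, is lower than that for the 4-nitrophenyl member, 23.6 kcal/mol.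

Next, the transition states. You need two terms for them: by bond order is meant the Wiberg bond order in the IAO basis, by charge the IAO charge, at B3LYP-D3(BJ)/def2-SVP. Where does each one stand on its path? The transition state is late in both members. Take the breaking bond, O5-C3, and the oxygen at its end. How far has that bond come in each member, and what charge does O5 carry? The two members are about the same in the share of its change in bond order that O5-C3 has made and the charge on O5, all at the transition state.

Where does each step end, once the ring has opened? The reaction energy in electronic energy between the reactant and the product, each at its lowest located minimum at ωB97M-V/def2-TZVP//B3LYP-D3(BJ)/def2-SVP in the gas phase for the 4-nitrophenyl member, -15.5 kcal/mol, is lower than that for the trifluoroacetyl member, -10.4 kcal/mol.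

Back to the transition states now. One atom is still open: C3, the other end of O5-C3 and the neighbour of C1. What charge does it carry in each member? The charge on C3 at the transition state of the trifluoroacetyl member, 0.32 e, is more positive than that at the transition state of the 4-nitrophenyl member, 0.28 e.

Does the charge on C3 at the transition state go along with the barrier in this pair?

In this pair the lower barrier in electronic energy above the reactant at its lowest located minimum at ωB97M-V/def2-TZVP//B3LYP-D3(BJ)/def2-SVP in the gas phase goes with the more positive charge on C3 at the transition state.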